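What happens to the bonds in `C[C:1](C)=[CH2:2].C=[C:5]1N(C)[C:3]1=O>>C=[C:5]1N(C)[C:3](=O)[CH2:2][C:1]1(C)C`, and what barrier does the calculation find for this step?

C1-C5 and C2-C3 have to form, C3-C5 has to break, and C1-C2 drops to a single bond. In this step two carbon-carbon bonds form, a carbon-carbon bond breaks and a carbon-carbon double bond becomes a single bond; the steps of its class, steps that start from two molecules, taken from a public data set and computed anew, all share this pattern of bonds between the same elements. For the class it counts which bonds change and which of them share an atom, nothing else in the molecules; no member has more than 10 non-hydrogen atoms.

One molecule is isobutene, an alkene of four carbons. Its double bond joins C1, which carries two methyl groups and no hydrogen, to C2, a methylene end with two hydrogens. The other molecule is an alpha-lactam, a three-membered ring made of C3, C5 and one nitrogen atom, and each of these ring atoms is bonded to the other two. C3 is the carbonyl carbon of the ring and bears a doubly bonded oxygen. C5 bears an exocyclic methylene group through a carbon-carbon double bond. The nitrogen carries a methyl group. No atom in either molecule carries a formal charge as drawn. The ring bond between the two carbons is C3-C5. Of the two alkene carbons, C1 with its methyl groups is the one joined to C5, the carbon with the exocyclic methylene group, and C2 is the one joined to the carbonyl carbon C3. At the saddle point the reacting atoms C1, C2, C3 and C5 make up a ring of four atoms. New in the product is a five-membered lactam ring of C1, C2, C3, the nitrogen and C5. In it C3 bears C2 where it bore C5, C5 bears C1 where it bore C3, and C1 is a quaternary carbon.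

The two barriers are taken from the separated molecules; one level serves throughout, B3LYP-D3(BJ)/def2-SVP, for geometries and harmonic frequencies too; free energies are for ideal gases at 1 atm each, 298.15 K; in this class two molecules meet at the saddle point. To reach a free energy of activation the electronic barrier is corrected for zero-point energy, for thermal enthalpy and, through minus the temperature times its change, for entropy. The electronic barrier of this step, 34.8 kcal/mol, becomes 48.2 kcal/mol in free energy: the correction amounts to +13.4 kcal/mol. +13.6 kcal/mol is the entropy term by itself: where two molecules moved and turned freely, one unit does so at the saddle point, and the rest has become vibration. The class is counted over 186 steps: their median correction is +13.8 kcal/mol, and four in five of them fall between +12.2 kcal/mol and +15.2 kcal/mol; the step told here lies inside that range. With 13.8 kcal/mol added, the electronic barrier met the barrier in free energy within 1.6 kcal/mol in at least four of five counted steps; the same serves for a further step of the class. Checked on this step itself: 48.6 kcal/mol from the rule, 48.2 kcal/mol from the calculation, a distance of 0.4 kcal/mol, inside the margin.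

How often such an estimate holds was counted on some computed cases of the class; for further cases it may hold less often.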